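Notes on this one, beginning with the groups: a methyl group sits on each of the three nitrogens, as drawn in `C/[N:1]=[N+:6](\C)[N-:4]C.C1[CH:7]=[CH:2]1>>C[N:1]1[N:6](C)[N:4](C)[C@H:2]2C[C@@H:7]12`.

As drawn, from left to right, this step is a 1,3-dipolar cycloaddition of an azimine to an alkene.

On the left, the azimine `C/[N:1]=[N+:6](\C)[N-:4]C` is an open chain of three nitrogens in the order N1, N6, N4. N1-N6 is drawn as a double bond, N6 carries the formal positive charge and N4 the formal negative one. The other molecule on the left is cyclopropene, `[CH:2]1=[CH:7]C1`, with its double bond between C7 and C2. Each of these two carbons holds one hydrogen, and the ring's methylene group is bonded to both. On the right stands one molecule, `C[N:1]1[C@@H:7]2C[C@@H:2]2[N:4](C)[N:6]1C`, drawn with no formal charges. N1-C7 and N4-C2 are the two new bonds, and nothing breaks as drawn. N1-N6 drops to a single bond, and C7-C2 drops to a single bond. The new five-membered ring holds N1, N6, N4, C2 and C7, and it shares C7-C2 with the three-membered ring.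

Both reaction energies are taken between the separate, relaxed molecules of the two sides, the reactant side's energy being taken off the product side's; the class is one in which two molecules become one; everything here is at B3LYP-D3(BJ)/def2-SVP in the gas phase, the geometries and harmonic frequencies too. For this step the calculation gives a reaction energy of -56.5 kcal/mol in electronic energy and of -51.5 kcal/mol with zero-point energy: its correction is +5.0 kcal/mol. Zero-point energy is what vibrations hold even at absolute zero; two molecules end as one, so free motion has turned into further vibrations, and the product side holds more zero-point energy. Over all 22,029 computed steps in which two molecules become one, whatever their class, none larger than 28 non-hydrogen atoms, around a median of +4.5 kcal/mol, four in five of the corrections lie from +3.4 kcal/mol to +5.6 kcal/mol; for a similar step of a class not counted here: add 4.5 kcal/mol to its electronic reaction energy; margin 1.1 kcal/mol. That margin comes from the classes counted, most of them cycloadditions, and holds less often outside them. +4.6 kcal/mol is the median correction of 232 counted steps of this one class; four in five of them lie from +4.2 kcal/mol to +5.1 kcal/mol; the step told here stands inside that range. Knowing the class sharpens the estimate: add 4.6 kcal/mol to the electronic reaction energy of a further step to reach the one with zero-point energy, margin 0.5 kcal/mol (how far that range reaches from its median); what the margin covers is the correction's spread, not the error of a reaction energy. Worked on this step, the rule by the count of molecules gives -52.0 kcal/mol; computed: -51.5 kcal/mol; 0.5 kcal/mol apart, inside the count's margin of 1.1 kcal/mol. With the class known, -56.5 kcal/mol plus 4.6 kcal/mol comes to -51.9 kcal/mol, which leaves 0.4 kcal/mol to the computed -51.5 kcal/mol, inside the class's margin of 0.5 kcal/mol; of the two the class's rule lands nearer.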